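At the reactant end of the path, before any bond has started to change, stand two molecules, and the whole step is drawn as `FC(F)(F)[C:2]#[N+:7][O-:1].O=C1C=CC(=O)[CH:4]=[C:3]1F>>O=C1C=CC(=O)[C@@H:4]2[C:2](C(F)(F)F)=[N:7][O:1][C@:3]12F`. As drawn, from left to right, this step is a 1,3-dipolar cycloaddition of a nitrile oxide to an alkene.

The nitrile oxide `FC(F)(F)[C:2]#[N+:7][O-:1]` offers a chain of three reacting atoms. O1 carries the formal negative charge and N7 the formal positive charge, and C2 is joined to N7 by a triple bond as drawn. The one other substituent on C2 is a trifluoromethyl group, whose three fluorine atoms stand on the carbon attached to C2.

The alkene `O=C1C=CC(=O)[CH:4]=[C:3]1F` is a quinone: a six-membered carbon ring with two carbonyl groups, whose carbons are separated on each side of the ring by two ring carbons. Of its two carbon-carbon double bonds, C4-C3 is the one that reacts. C3 bears a fluorine atom and C4 a hydrogen atom, and each of the two is bonded to a carbonyl carbon of its own. The other ring double bond lies between two unlabelled carbons, each with a hydrogen atom, and it stands unchanged in the product as drawn.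

Two bonds form. C2-C4 joins the carbon end of the nitrile oxide to the hydrogen-bearing alkene carbon, and O1-C3 joins its oxygen end to the fluorine-bearing alkene carbon. C4-C3 drops to a single bond. C2-N7 is drawn as a triple bond on the left and as a double bond on the right. No bond is drawn as broken, and no atom leaves either molecule.

The product `O=C1C=CC(=O)[C@@H:4]2[C:2](C(F)(F)F)=[N:7][O:1][C@:3]12F` carries no formal charges. Its new ring runs through C2, N7, O1, C3 and C4 and shares C4-C3 with the six-membered carbon ring. C3 now has four substituents: the fluorine atom, O1, C4 and a carbonyl carbon. C4 has the hydrogen atom, C2, C3 and the other carbonyl carbon. C2 still bears the trifluoromethyl group, and both carbonyl groups remain in place. At the saddle point the reacting atoms form a ring of five atoms.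

Energies are electronic, at B3LYP-D3(BJ)/def2-SVP in the gas phase, counted from the complex of the two partners; how far a bond has come means the share made of its change in Wiberg bond order between the path's two ends. The barrier comes to 12.7 kcal/mol, the reaction energy to -36.2 kcal/mol. The saddle point in numbers: C2-C4 2.15 Å (bond order 0.31) and O1-C3 2.42 Å (bond order 0.17). The 1,461 steps of its class, computed alike, have a median of 26% for how far the two forming bonds have come at the saddle point, and eight of ten lie between 21% and 31%; here it is 25% on the mean: this step lies inside that span. Up to a reaction energy of -34.6 kcal/mol, their median, these steps make up the more downhill half, with saddle points at a median of 24%; the other half at 29%: in this class the bonds have come less far at the saddle points of the more downhill steps; this step is of the more downhill half. Its class beside two others computed alike, in the order of their median reaction energies; each gives that median and the median of how far the bonds have come at the saddle points: this step's own class, 1,461 steps: -34.6 kcal/mol, 26%; 32 steps of the kind a cycloreversion of a primary ozonide to a carbonyl oxide and a carbonyl compound: -10.1 kcal/mol, 54%; 46 steps of the kind a 1,3-shift of a silyl group from nitrogen to oxygen: +9.2 kcal/mol, 51%. On a next step of this step's class allow for 5 points to either side of the class's median: eight of ten or more of its steps lie within that; less far the more downhill that next step is. For steps of this kind the more reliable ωB97M-V/def2-TZVP puts the reaction energy about 10 kcal/mol lower than B3LYP-D3(BJ)/def2-SVP does, which would make it about -46 kcal/mol for this step. At ωB97M-V/def2-TZVP the median reaction energy for this step's class would be about -45 kcal/mol in place of -34.6 kcal/mol.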